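Before any number is trusted, the structures have to be read. In `[H]/N=[CH:6]/C` the carbon C6 carries a methyl group, the hydrogen H6 and a double bond to an imine nitrogen. In `[H]/[N:2]=[C:3](\O)[N:4]=[C:7]=[NH:1]` the carbon C7 stands between two nitrogens, N4 and N1, with a double bond drawn to each. N4 is joined to C3, which bears a hydroxyl group and the imine nitrogen N2.

What has to happen to reach `[H]/[N:1]=[C:7](/[N:4]=[C:3](/O)[NH2:2])[C:6](C)=N`? C7-C6 forms, N2-H6 forms, and C6-H6 breaks. Along the chain between the two new bonds, C3-N2 drops to a single bond, C3-N4 rises to a double bond, and C7-N4 drops to a single bond. At the saddle point the reacting atoms C6, H6, N2, C3, N4 and C7 form a ring of six atoms.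

A sceptic asks what a barrier for this step means before hearing one. From where is it counted, in which kind of energy, and on whose geometries? For what comes next, the level is B3LYP-D3(BJ)/def2-SVP in the gas phase and the energies are given in electronic energy, unless something else is named; a barrier is counted from the separated molecules.

How high is the climb at the geometry's own level, and what do the other levels give for the same stationary points? According to the calculation, with the saddle point and the minima on both sides kept as optimised at B3LYP-D3(BJ)/def2-SVP, the barrier in electronic energy above the separated molecules in the gas phase comes to 27.1 kcal/mol at B3LYP-D3(BJ)/def2-SVP, 33.8 kcal/mol at B3LYP/def2-SVP, 35.5 kcal/mol at M06-2X/def2-TZVP and 35.5 kcal/mol at ωB97M-V/def2-TZVP.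

How does each of these stand against the geometry's own level? The levels are taken in the order just used. According to the calculation, going from B3LYP-D3(BJ)/def2-SVP to B3LYP/def2-SVP//B3LYP-D3(BJ)/def2-SVP, in electronic energy in the gas phase, raises the barrier, counted from the separated molecules, by 6.7 kcal/mol. Next comes the level with another functional and another basis set: going from B3LYP-D3(BJ)/def2-SVP to M06-2X/def2-TZVP//B3LYP-D3(BJ)/def2-SVP, in electronic energy in the gas phase, raises the barrier, counted from the separated molecules, by 8.3 kcal/mol. For the remaining level the calculation finds that going from B3LYP-D3(BJ)/def2-SVP to ωB97M-V/def2-TZVP//B3LYP-D3(BJ)/def2-SVP, in electronic energy in the gas phase, raises the barrier, counted from the separated molecules, by 8.4 kcal/mol.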